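Let us start with what is drawn on the board, `C[CH:5]([C:8](=O)O)[C:4](=O)[NH2:2]`. C5 is the central carbon. It bears a methyl group, a hydrogen, and two carbonyl carbons. One of these is C8, the carbon of the carboxylic acid group. The other is C4, the carbon of the amide group, and C4 holds the nitrogen N2 with its two hydrogens. On the product side we have `C[CH:5]=[C:4]=O` and `O=[C:8](O)[NH2:2]`. Reading across, the nitrogen changes its carbon partner. C8-N2 forms. C5-C8 breaks. C4-N2 breaks. C5-C4 rises to a double bond. The reacting atoms N2, C4, C5 and C8 make a ring of four atoms at the transition state.

What would one expect from the structures alone? The forecaster reasoned that the acid carbon should attract the lone pair on nitrogen. It reasoned that the new bond to nitrogen would therefore open the path. The forecaster pictured the central carbon-carbon bond giving way only once that attachment had developed, and it thought that the bond from nitrogen to the amide carbon would go at the very end. From this it expected a path through a single saddle that would still run in two stages. The forecaster argued that the bond breaking should come toward the end, so it expected a late transition state. The forecaster thought that a four-membered transfer would be costly, and it expected the making of the cumulated product to add to the price.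

Now we walk the path. Two conventions go on the board beforehand. For the bonds, bond orders are Wiberg bond orders in the IAO basis and charges are IAO charges. For the energies, barriers are counted from the minimum at the reactant end of the path; unless something else is named they are given in electronic energy, in the gas phase, at B3LYP-D3(BJ)/def2-SVP.

We stop close to the top and look at all three bonds around the nitrogen and the acid carbon: 51% into the stretch of the path in which the bonds change, the electronic energy at B3LYP-D3(BJ)/def2-SVP in the gas phase stands at 71.0 kcal/mol above the minimum at the reactant end of the path; C8-N2 is 1.60 Å long (bond order 0.70), C5-C8 is 2.01 Å long (0.46), C4-N2 is 1.60 Å long (0.74). Where is the saddle itself? In the calculation, the transition state lies at 53% of the stretch of the path in which the bonds change. On its position, the blind forecast that the transition state would be late does not hold: judged by how far the bond changes have come, the transition state is central.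

How high is the top? The calculation gives a 71.2 kcal/mol barrier in electronic energy above the minimum at the reactant end of the path at B3LYP-D3(BJ)/def2-SVP in the gas phase. Beside it, on the same geometries, stands a 71.9 kcal/mol barrier in electronic energy above the minimum at the reactant end of the path at ωB97M-V/def2-TZVP//B3LYP-D3(BJ)/def2-SVP in the gas phase. On the height, the blind forecast of 55.0 kcal/mol for the barrier in electronic energy above the minimum at the reactant end of the path at B3LYP-D3(BJ)/def2-SVP in the gas phase came out 16.2 kcal/mol too low.

Next we go past the saddle toward the product end. The thing to look at there is how the nitrogen is held between its two carbons, and what remains between C5 and C8: 76% into the stretch of the path in which the bonds change, the electronic energy at B3LYP-D3(BJ)/def2-SVP in the gas phase stands at 61.1 kcal/mol above the minimum at the reactant end of the path; C8-N2 is 1.44 Å long (bond order 0.96), C5-C8 is 2.43 Å long (0.07), C4-N2 is 1.88 Å long (0.38).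

Do the bonds change one by one? The calculation marks a midpoint for each of them. For the new bond, C8-N2 reaches half of its change at 44% of the stretch of the path in which the bonds change. For the carbon-carbon bond, C5-C8 reaches half of its change at 50% of that stretch, and for the old bond of the nitrogen, C4-N2 reaches half of its change at 60% of that stretch. On the sequence, the blind forecast that C8-N2 would change before C4-N2 along the path has the numbers leaning its way: they put C8-N2 ahead, though not by enough on every measure for a firm call. On the shape of the path as a whole, the forecast that the path would run in two stages does not hold: the path runs in one stage.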